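What does each of the four paths from the diene `[CH2:5]=[CH:7][C:6](=[CH2:8])CC` and the dienophile `O=C/[CH:1]=[CH:2]/Cl` look like at its transition state, and how high is each barrier?

All four paths share the same two starting molecules and the same set of events. The diene carries an ethyl group on C6, and its two methylene ends are C5 and C8. The dienophile carries a formyl group on C1 and a chlorine atom on C2. In every path two new carbon-carbon bonds form, the diene is s-cis, and the reacting atoms form a ring of six atoms at the transition state. In every path C7-C6 rises to a double bond. C5-C7 drops to a single bond, C6-C8 drops to a single bond, and C1-C2 drops to a single bond.

The fork lies in which ends meet. On the para paths C5-C1 and C8-C2 form, as in `CC[C:6]([CH:7]=[CH2:5])=[CH2:8].O=C/[CH:1]=[CH:2]/Cl>>CC[C:6]1=[CH:7][CH2:5][C@@H:1](C=O)[C@H:2](Cl)[CH2:8]1`. On the meta paths C5-C2 and C8-C1 form, as in `CC[C:6]([CH:7]=[CH2:5])=[CH2:8].O=C/[CH:1]=[CH:2]/Cl>>CC[C:6]1=[CH:7][CH2:5][C@@H:2](Cl)[C@H:1](C=O)[CH2:8]1`. Each pairing goes by two names, endo and exo, and that makes four paths. Endo para leads to `CCC1=CC[C@@H](C=O)[C@H](Cl)C1`, exo para to `CCC1=CC[C@H](C=O)[C@@H](Cl)C1`, endo meta to `CCC1=CC[C@@H](Cl)[C@H](C=O)C1` and exo meta to `CCC1=CC[C@@H](Cl)[C@H](C=O)C1`. The two para products are drawn as mirror images, but the hand drawn is arbitrary, since each of the four paths gives both enantiomers of its product.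

Three questions stand open. How far have the new bonds come at each transition state? How high is each barrier from the common zero? And which of the two new bonds has come further on each path?

By bond order is meant the Wiberg bond order in the IAO basis, at B3LYP-D3(BJ)/def2-SVP. Take the endo para path. C5-C1 has made 22% of its change in bond order at the transition state of the endo para path, and C8-C2 has made 44% of its change in bond order. For the energies, barriers are counted from the separated molecules; unless something else is named they are given in electronic energy, in the gas phase, at ωB97M-V/def2-TZVP//B3LYP-D3(BJ)/def2-SVP. This path has a barrier on the endo para path of 16.6 kcal/mol in electronic energy above the separated molecules at ωB97M-V/def2-TZVP//B3LYP-D3(BJ)/def2-SVP in the gas phase.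

The exo para path closes the same two bonds. C5-C1 has made 24% of its change in bond order at the transition state of the exo para path, and C8-C2 has made 45% of its change in bond order. The calculation then gives a barrier on the exo para path of 17.5 kcal/mol in electronic energy above the separated molecules at ωB97M-V/def2-TZVP//B3LYP-D3(BJ)/def2-SVP in the gas phase.

The endo meta path brings the other pairing, C5-C2 and C8-C1. C5-C2 has made 46% of its change in bond order at the transition state of the endo meta path, and C8-C1 has made 24% of its change in bond order. In the calculation this path comes to a barrier on the endo meta path of 16.6 kcal/mol in electronic energy above the separated molecules at ωB97M-V/def2-TZVP//B3LYP-D3(BJ)/def2-SVP in the gas phase.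

The exo meta path closes C5-C2 and C8-C1 as well. C5-C2 has made 43% of its change in bond order at the transition state of the exo meta path, and C8-C1 has made 26% of its change in bond order. Its transition state shows a barrier on the exo meta path of 18.2 kcal/mol in electronic energy above the separated molecules at ωB97M-V/def2-TZVP//B3LYP-D3(BJ)/def2-SVP in the gas phase.

Now set the two endo paths side by side. The barrier in electronic energy above the separated molecules at ωB97M-V/def2-TZVP//B3LYP-D3(BJ)/def2-SVP in the gas phase of the endo meta path and that of the endo para path lie 0.0 kcal/mol apart, which counts as about the same. As for a verdict between them, the endo meta path and the endo para path lie too close to name a winner.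

The exo para path comes next, beside each endo path in turn. The barrier in electronic energy above the separated molecules at ωB97M-V/def2-TZVP//B3LYP-D3(BJ)/def2-SVP in the gas phase on the endo para path, 16.6 kcal/mol, and that on the exo para path, 17.5 kcal/mol, are about the same. Beside the other endo path, the barrier in electronic energy above the separated molecules at ωB97M-V/def2-TZVP//B3LYP-D3(BJ)/def2-SVP in the gas phase on the exo para path, 17.5 kcal/mol, and that on the endo meta path, 16.6 kcal/mol, are about the same.

Then the two meta paths. The barrier in electronic energy above the separated molecules at ωB97M-V/def2-TZVP//B3LYP-D3(BJ)/def2-SVP in the gas phase on the exo meta path, 18.2 kcal/mol, is higher than that on the endo meta path, 16.6 kcal/mol. The four barriers span a range of 1.6 kcal/mol between the lowest and the highest value of the barrier in electronic energy above the separated molecules at ωB97M-V/def2-TZVP//B3LYP-D3(BJ)/def2-SVP in the gas phase in the series.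

What sets the transition states apart? Begin with their place on the path. The transition state is early in all four paths.

How far do the two forming bonds stand as a pair? For the para pairing, on average the two forming bonds stand at 33% of their change in bond order at the transition state of the endo para path, and on average the two forming bonds stand at 35% of their change in bond order at the transition state of the exo para path. For the meta pairing, on average the two forming bonds stand at 35% of their change in bond order at the transition state of the endo meta path, and on average the two forming bonds stand at 34% of their change in bond order at the transition state of the exo meta path.

Which of the two new bonds has come further? The para pairing answers first. C8-C2 is further along than C5-C1 at the transition state of the endo para path, and at the transition state of the exo para path, C8-C2 is further along than C5-C1. The meta pairing answers in its own bonds. At the transition state of the endo meta path, C5-C2 is further along than C8-C1, and at the transition state of the exo meta path, C5-C2 is further along than C8-C1.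

How even is the bond making on each path? The para pairing shows a synchronicity of 0.66 at the transition state of the endo para path and a synchronicity of 0.70 at the transition state of the exo para path. The meta pairing shows a synchronicity of 0.69 at the transition state of the endo meta path and a synchronicity of 0.75 at the transition state of the exo meta path.

Last comes the energy of the whole step, from the separate starting molecules to each product. In rising order of the reaction energy in electronic energy between the separate, relaxed molecules of the two sides at ωB97M-V/def2-TZVP//B3LYP-D3(BJ)/def2-SVP in the gas phase: the endo meta path, -48.2 kcal/mol, and the exo meta path, -48.2 kcal/mol, and the endo para path, -47.3 kcal/mol, and the exo para path, -47.3 kcal/mol, about the same.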